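`Fc1ccc([CH2:3]/[CH:5]=[CH:10]\[CH:1]=[CH:6]/[CH:11]=[CH2:7])cc1>>Fc1ccc(/[CH:3]=[CH:5]/[CH:10]=[CH:1]\[CH:6]=[CH:11]/[CH3:7])cc1`

`FC(F)(F)[CH2:3]/[CH:5]=[CH:10]\[CH:1]=[CH:6]/[CH:11]=[CH2:7]>>FC(F)(F)/[CH:3]=[CH:5]/[CH:10]=[CH:1]\[CH:6]=[CH:11]/[CH3:7]`

One class holds both reactions shown: taken from left to right as drawn, either one is a [1,7]-sigmatropic hydrogen shift.

Both reactions have the same chain of seven carbon atoms, in the order C3, C5, C10, C1, C6, C11, C7. On the left-hand side of the 4-fluorophenyl member and of the trifluoromethyl member stands a triene whose three double bonds begin at C5 and end at C7, a methylene end; C3 is a saturated carbon bearing H3, one further hydrogen and the group. On the right-hand side of each stands an isomeric triene: C3 is now a doubly bonded carbon bearing one hydrogen and the group, and C7 is a methyl end that carries the former H3. The right-hand side has the H3-C7 bond, which the left-hand side lacks, and H3-C3 is gone. C3-C5, C10-C1 and C6-C11 each rises to a double bond; C5-C10, C1-C6 and C11-C7 each drops to a single bond. One group is changed between the two reactions. The 4-fluorophenyl member has a benzene ring joined to C3 through a ring carbon, with fluorine on the ring carbon opposite; the trifluoromethyl member has a carbon bearing three fluorines joined to C3. On both sides the group sits on C3, an atom whose bonds change, at the chain end opposite C7.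

Reactants and products keep the structures optimised at B3LYP-D3(BJ)/def2-SVP, at whichever level their energy is computed; lower means further towards the negative; at 1.0 kcal/mol or less apart, two reaction energies are too close to call; right-hand side less left-hand side, taken between the reactant and the product, each at its lowest located minimum: that is either member's reaction energy; the reaction energies compared are electronic ones, for the gas phase. The reaction energies at B3LYP-D3(BJ)/def2-SVP are -7.8 kcal/mol (the 4-fluorophenyl member) and -1.2 kcal/mol (the trifluoromethyl member); the two differ by 6.6 kcal/mol, with the 4-fluorophenyl member the lower. Taken at ωB97M-V/def2-TZVP, the reaction energy is -4.7 kcal/mol in the 4-fluorophenyl member's case and -0.2 kcal/mol in the trifluoromethyl member's; the 4-fluorophenyl member's reaction energy is the lower of the two, by 4.5 kcal/mol. The difference, the trifluoromethyl member's reaction energy less the 4-fluorophenyl member's, is itself a reaction energy: that of a formal exchange, the trifluoromethyl member's reaction run forwards and the 4-fluorophenyl member's run backwards. The step from B3LYP-D3(BJ)/def2-SVP to ωB97M-V/def2-TZVP changes the reaction energy of the 4-fluorophenyl member by +3.1 kcal/mol and that of the trifluoromethyl member by +1.0 kcal/mol; with its sign, the difference is +6.6 kcal/mol before and +4.5 kcal/mol after the change, 2.1 kcal/mol apart. For this class the count runs over 164 pairs, which draw on 66 reactions: one reaction energy shifts by 0.7 kcal/mol and a pair's difference by 1.2 kcal/mol (median sizes); in eight pairs out of ten the difference changes by 2.3 kcal/mol at most; a lower member is named at B3LYP-D3(BJ)/def2-SVP in 96 pairs; at ωB97M-V/def2-TZVP that member stays lower in 80, gives way in none, and the call is too close in 16; this pair was itself counted. For one more pair from the class, the difference at B3LYP-D3(BJ)/def2-SVP serves as the estimate at ωB97M-V/def2-TZVP, to within 2.3 kcal/mol eight times out of ten; in 80 of the 96 ranked pairs the lower member stays the same; single reaction energies are shifted no more than differences in this class: 0.7 kcal/mol against 1.2 kcal/mol in the median; agreement between the two settings is counted; the accuracy of either level is a separate matter. This pair's own difference changes by 2.1 kcal/mol between the two settings, within the rule's 2.3 kcal/mol; at B3LYP-D3(BJ)/def2-SVP as at ωB97M-V/def2-TZVP, the lower reaction energy belongs to the 4-fluorophenyl member.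

How often such an estimate holds was counted on some computed cases of the class; for further cases it may hold less often.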